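The bonds to make and break, all read off `[BH3-:8][NH3+:4].C[C:1](C(F)(F)F)=[O:2]>>[BH2:8][NH2:4].C[C@@H:1](C(F)(F)F)[OH:2]`: H4-O2 and H8-C1 form, H4-N4 and B8-H8 break.

As drawn, from left to right, this step is a transfer of two hydrogens from an amine borane to a carbonyl group.

Left side, two molecules. The first is `[BH3-:8][NH3+:4]`, the amine borane, drawn with a formal minus on boron and a formal plus on nitrogen. B8 and N4 are bonded to each other, B8 holds three hydrogens and N4 holds three. Nothing else is attached: no carbon group sits on either atom. Of those six hydrogens, two take part: H8 on B8 and H4 on N4.

The second molecule is `C[C:1](=[O:2])C(F)(F)F`, a ketone. Its carbonyl carbon C1 is double-bonded to O2 and carries a methyl group and a trifluoromethyl group. The three fluorines sit on the carbon bonded to C1, not on C1 itself. O2 has no neighbour other than C1.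

Now the two hydrogens, one at a time. H8 goes from boron to carbon: B8-H8 breaks and H8-C1 forms. H4 goes from nitrogen to oxygen: H4-N4 breaks and H4-O2 forms. All four changes belong to the same step. C1-O2 drops to a single bond as drawn.

Right side, again two molecules. One is `[BH2:8][NH2:4]`, with two hydrogens on B8, two on N4, and no formal charges drawn. B8 and N4 are bonded on both sides of the arrow. The other is `C[C@H:1]([OH:2])C(F)(F)F`, an alcohol. C1 now carries four different groups: the methyl group, the trifluoromethyl group, the former H8 and the hydroxyl oxygen O2, which bears the former H4. That makes C1 a stereocentre, and it is drawn as one enantiomer.

Tally for later: six named atoms take part, namely B8, N4, H4, H8, C1 and O2. The methyl group, the trifluoromethyl group and the four remaining hydrogens on boron and nitrogen appear on both sides, unchanged as drawn.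

Energies are electronic, at B3LYP-D3(BJ)/def2-SVP in the gas phase, counted from the complex of the two partners; how far a bond has come means the share made of its change in Wiberg bond order between the path's two ends.

The step has a barrier of 6.5 kcal/mol and a reaction energy of -23.1 kcal/mol.

At the saddle point H4-O2 measures 1.43 Å (bond order 0.25), H8-C1 measures 1.42 Å (bond order 0.38), H4-N4 measures 1.12 Å (bond order 0.65) and B8-H8 measures 1.35 Å (bond order 0.54).

There the four forming and breaking bonds have come 34% of their way on the mean; in its class, 97 steps computed alike, the median is 38% and eight of ten lie between 35% and 41%: this step lies at the lower edge of that span.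

Of these steps the half with a reaction energy of -15.3 kcal/mol or under has its saddle points at a median of 38%, the other half at 39%: in this class the two halves do not part clearly; this step is of the more downhill half.

Three classes computed alike, in the order of their median reaction energies, each with that median and with the median of how far the bonds have come at its saddle points: 165 steps of the kind a Curtius rearrangement: -47.7 kcal/mol, 35%; this step's own class, 97 steps: -15.3 kcal/mol, 38%; 284 steps of the kind a four-electron ring opening of a 1-azetine: -6.2 kcal/mol, 46%. At the more reliable ωB97M-V/def2-TZVP the median reaction energy for the Curtius rearrangement would be about -56 kcal/mol in place of -47.7 kcal/mol.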